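`[cH:3]1[c:5]([c:6]([Cl:8])sc1Cl)-[c:9]1[n:7][nH]c[c:2]1-c1[n:4]c(c([nH]1)-c1ccc(Br)cc1)-c1ccc(cc1)Br`

A thiophene ring with two chlorines on it and a pyrazole ring with a large substituent on it are the groups that flank the single bond C9-C5. That substituent is an imidazole ring carrying two bromophenyl groups on neighbouring carbons, and it hangs off the pyrazole at C2.

`[cH:3]1[c:5]([c:6]([Cl:8])sc1Cl)-[c:9]1[n:7][nH]c[c:2]1-c1[n:4]c(c([nH]1)-c1ccc(Br)cc1)-c1ccc(cc1)Br`

Both energies and geometries were obtained with the neural network potential OrbMol v2. Start and end carry the same bonds, and nothing forms or breaks here. All the action is the thiophene ring turning against the pyrazole ring about C9-C5. The step is a biaryl-type turn through the plane. So the first job is to list the four ring atoms that flank the bond. Around C9-C5, C6 bears a chlorine, C3 bears a hydrogen, C2 bears an aryl ring and N7 is bare. A few labels are worth fixing now. Cl8 is the chlorine on C6, H3 is the hydrogen on C3, and N4 is the imidazole nitrogen without a hydrogen, bonded to the carbon that joins the imidazole to C2. In the flat form C2 lines up with C3, and N7 with C6. That pairing puts the imidazole, with N4 on it, beside H3, and the bare pyrazole nitrogen beside the chlorine.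

The drawing leaves several things open. How far from flat do the two rings sit at each end of the path, and how flat do they get at the top? How near do the paired neighbours come? Does the central bond stretch, or do the angles at C5 open up to make room? What does the passage cost, and do the two ends differ in energy?

The potential approximates ωB97M-V in def2-TZVPD. Now for the shape, taken at the three points along the path. The angle between the two ring planes goes from about 60° at the outset to 1° at the top and to about 50° at the finish. The torsion C2-C9-C5-C6 measures 179° at the top. Where C2 passes C3, the nearest approach is N4···H3 at 2.27 Å. At the top, where N7 meets C6, N7···Cl8 is down to 3.01 Å. C9-C5 stays at 1.47 Å throughout. The angle C9-C5-C3 is 124° at the outset, 123° at the top and 124° at the finish.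

Next come the energies. Values are gas-phase electronic energy, measured from the first minimum. The turn takes a climb of 2.7 kcal/mol to the saddle point. The path began from a single starting conformer. The end minus the start comes to 0.4 kcal/mol, and the two count as level. One last note for the file, on what this path covers. Only this passage was computed, not the one that brings C2 past C6.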